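`CO[C-:3]([CH:1]=[CH2:9])[N+:8]#[C:2]C>>CO[C:3]1=[CH:1][CH2:9][C:2](C)=[N:8]1`

`C[C:2]#[N+:8][C-:3](C1OCCO1)[CH:1]=[CH2:9]>>C[C:2]1=[N:8][C:3](C2OCCO2)=[CH:1][CH2:9]1`

Taken from left to right as drawn, the one reaction is a 1,5-electrocyclisation of a C-vinyl nitrile ylide and so is the other.

The single change between the two structures is the group on C3: the methoxy member carries a methoxy group there, bound through its oxygen, and the 1,3-dioxolan-2-yl member carries a 1,3-dioxolan-2-yl group, bound through the ring carbon between its two oxygens. On the left-hand side of both members, C9, C1, C3, N8 and C2 form an open chain, with a formal negative charge on C3 and a formal positive charge on N8. The right-hand side of each member holds a new five-membered ring and no formal charges. C2-C9 is the one new bond, joining the methylene end C9 to C2, which bears the methyl group. No bond breaks as drawn. The triple bond between C2 and N8 on the left is a double bond on the right, C1-C9 is double on the left and single on the right, and C3-C1 is single on the left and double on the right. On both sides the changed group stands directly on C3, an end of C3-C1. On the right-hand side C3 is a ring atom, two bonds from C2 through N8 and two bonds from C9 through C1.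

What is compared throughout is the reaction energy at B3LYP-D3(BJ)/def2-SVP in the gas phase; lower means more negative or less positive, and a lower member is named only where the two differ by more than 1.0 kcal/mol; for both members the reaction energy is taken between the reactant and the product, each at its lowest located minimum, right-hand side less left-hand side; neither kind of energy has structures of its own: structures and harmonic frequencies are those of B3LYP-D3(BJ)/def2-SVP; free energy is meant at 298.15 K, with each molecule as an ideal gas at 1 atm.

Taken in electronic energy, the reaction energy is -45.8 kcal/mol in the methoxy member's case and -41.7 kcal/mol in the 1,3-dioxolan-2-yl member's: a difference of 4.1 kcal/mol, and the methoxy member lies lower.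

The methoxy member's reaction energy in free energy amounts to -41.8 kcal/mol, the 1,3-dioxolan-2-yl member's to -38.1 kcal/mol; the two differ by 3.7 kcal/mol, with the methoxy member the lower.

The difference, the 1,3-dioxolan-2-yl member's reaction energy less the methoxy member's, is itself a reaction energy: that of a formal exchange, the 1,3-dioxolan-2-yl member's reaction run forwards and the methoxy member's run backwards.

The step from electronic energy to free energy changes the reaction energy of the methoxy member by +4.0 kcal/mol and that of the 1,3-dioxolan-2-yl member by +3.6 kcal/mol; with its sign, the difference is +4.1 kcal/mol before and +3.7 kcal/mol after the change, 0.4 kcal/mol apart.

From 98 reactions of this class 112 pairs were formed and counted: the median shift of a reaction energy is 3.9 kcal/mol in size, the median change of a difference 0.6 kcal/mol; eight in ten differences change by 1.1 kcal/mol or less; for the 81 pairs that can be ranked in electronic energy, the ranking in free energy is the same in 78, reversed in none and too close to call in 3; this pair was itself counted.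

In the case of one more pair from this class, the difference in electronic energy is kept as the estimate in free energy, with 1.1 kcal/mol either way covering eight cases out of ten; in 78 of the 81 ranked pairs the lower member stays the same; single reaction energies are shifted at least twice as much, 3.9 kcal/mol against 0.6 kcal/mol in the median; what is measured is the change of the kind of energy, not the error of the harmonic treatment.

Held against that rule, this pair's difference changes by 0.4 kcal/mol, within the rule's 1.1 kcal/mol; the methoxy member stays the lower member, in electronic energy and in free energy.

How often such an estimate holds was counted on some computed cases of the class; for further cases it may hold less often.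

The electronic reaction energies are better taken from ωB97M-V/def2-TZVP, which on the same geometries gives -54.4 kcal/mol for the methoxy member and -51.3 kcal/mol for the 1,3-dioxolan-2-yl member.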